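In the drawn structures of `CO[C:3]([CH:2]=[CH2:7])=[CH2:4].C[C:1](C)=[S:6]>>CO[C:3]1=[CH:2][CH2:7][S:6][C:1](C)(C)[CH2:4]1`, a methoxy group sits on C3, the inner carbon of the C4-C3 double bond of the diene, and C4 next to it is an unsubstituted methylene end. The other double bond of the diene, C2-C7, joins C2, which carries one hydrogen, to a second methylene end, C7. In the partner, the thiocarbonyl carbon C1 carries two methyl groups and is doubly bonded to the sulfur atom S6.

The step drawn here, read from left to right, is a hetero-Diels-Alder reaction of a diene with a thiocarbonyl compound.

The diene brings the four-carbon chain C4, C3, C2, C7 and the partner brings the pair C1 and S6. Two bonds form: C4-C1 joins one methylene end to the thiocarbonyl carbon, and C7-S6 joins the other methylene end to sulfur. Each of C4-C3, C2-C7 and C1-S6 drops to a single bond, and C3-C2 rises to a double bond. The product is a six-membered ring with one sulfur atom: S6 now bears C7 and C1, C1 bears its two methyl groups along with S6 and C4, and the methoxy group stands on the ring double bond at C3.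

Harmonic frequencies, geometries and energies all come from B3LYP-D3(BJ)/def2-SVP; ideal gases, 1 atm each, 298.15 K; both barriers are heights above the separated molecules; throughout this class two molecules meet at the saddle point. Three terms lead from the electronic barrier to the free energy of activation: zero-point energy, thermal enthalpy, and minus the temperature times the entropy, each as a change. This step's correction, +15.0 kcal/mol, is the barrier in free energy, 22.4 kcal/mol, less the electronic barrier, 7.4 kcal/mol. Taken alone the entropy term amounts to +14.0 kcal/mol; joining two freely moving molecules into one unit at the saddle point trades translation and rotation for vibration. 148 steps counted for the class: a median correction of +14.7 kcal/mol, four in five between +13.8 kcal/mol and +15.8 kcal/mol; this step's correction lies inside that range. Expect a further step's barrier in free energy to be its electronic barrier plus 14.7 kcal/mol, with a margin of 1.1 kcal/mol, as in at least four of five counted steps of the class. Checked on this step itself: 22.1 kcal/mol from the rule, 22.4 kcal/mol from the calculation, a distance of 0.3 kcal/mol, inside the margin. This step's electronic barrier is better taken from ωB97M-V/def2-TZVP, which on the same geometries gives 14.4 kcal/mol.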